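What happens to the bonds in `COC/[CH:2]=[CH:4]/[CH2:9][CH2:7]/[CH:6]=[CH:1]/C>>COC[C@H:2]([C@@H:1](C)[CH:6]=[CH2:7])[CH:4]=[CH2:9]`, and how high is the barrier of this step?

The ring in which the bonds change is one of six atoms at the saddle point, C1, C2, C4, C9, C7 and C6, and it has the shape of a chair. To see where that ring comes from, read the reactant as an open chain. Starting from the methyl group, the chain runs through C1, C6, C7, C9, C4 and C2 to the methoxymethyl group. C1 and C6 share a double bond, and so do C2 and C4, both drawn trans. C7 and C9 are two methylene carbons joined by a single bond, and they separate the two double bonds. The ends of this stretch of six carbons are C1 and C2, and they carry the substituents: C1 the methyl group, C2 the methoxymethyl group. The ether oxygen stands outside the bonds that change. When C1 and C2 meet, the chain closes on itself, and that closure gives the ring at the saddle point.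

Bond by bond, the step reads like this. The new bond C1-C2 forms between the two substituted ends. C7-C9, the single bond in the middle of the chain, breaks. Each double bond shifts by one position: C1-C6 drops to a single bond and C6-C7 rises to a double bond on one side, C4-C2 drops to a single bond and C9-C4 rises to a double bond on the other. In the product, a branched isomer of the reactant, C1 and C2 are neighbours joined by a single bond. C1 holds the methyl group and the vinyl group made of C6 and C7; C2 holds the methoxymethyl group and the vinyl group made of C4 and C9. C7 and C9 are now methylene ends. C1 and C2 are stereocentres, each drawn with a definite configuration.

Energies are electronic, at B3LYP-D3(BJ)/def2-SVP; the barrier is counted from the minimum at the reactant end of the path; each number in a solvent rests on single points at the gas-phase geometries and is set against the gas phase; 0.5 kcal/mol or less counts as about the same. For this step the calculation finds a barrier of 34.7 kcal/mol in the gas phase. With the conductor-like model, acetonitrile raises the barrier by 0.2 kcal/mol; toluene raises it by 0.1 kcal/mol: both count as about the same as in the gas phase. With SMD, acetonitrile raises the barrier by 1.0 kcal/mol; toluene raises it by 1.2 kcal/mol. For toluene SMD leaves the barrier 1.1 kcal/mol above the conductor-like model's, the larger of the two gaps between the models. Charges are IAO charges. The labelled atoms are the six chain carbons of the reactant as drawn, the four carbons of the double bonds and the two methylene carbons between them; at these atoms C1-C2 forms, C7-C9 breaks, C6-C7 rises to a double bond, C9-C4 rises to a double bond, C1-C6 drops to a single bond and C4-C2 drops to a single bond. Signs aside, the labelled atoms bear about as much charge at the transition state as at the reactant end of the path. Take 100 steps computed alike whose labelled atoms bear about as much charge, signs aside, at the transition state: acetonitrile in the conductor-like model lowers the barrier in 51 of them, leaves it about the same in 33 and raises it in 16; this step is among the 33 with about the same barrier; in SMD acetonitrile raises this step's barrier.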